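Start with the drawing: `C[N:5]=[N+:6]=[N-:7].NC(=O)[CH:3]=[CH2:4]>>C[N:5]1[N:6]=[N:7][C@H:3](C(N)=O)[CH2:4]1`. The amide group sits on C3, C4 is a bare methylene end, and N5 carries the methyl group. The second reaction keeps the same partner, `[CH2:4]=[CH:3]C(N)=O`, and uses the azide `N#Cc1cccc([N:5]=[N+:6]=[N-:7])c1` in place of the first one. The 3-cyanophenyl group now stands on N5, with the cyano group meta to N5 on the ring. In both reactions N5-C4 forms and N7-C3 forms. The one change therefore sits directly on an atom that gains a bond.

From the structures, the forecaster reasoned that an alkene carrying an amide group would want an azide that gives up electron density readily. It reasoned that a methyl group would be a mild donor and would leave the azide compact. The forecaster expected the 3-cyanophenyl group to pull density out of the azide through the ring. It argued that the aryl azide would also have to give up some conjugation between N5 and the ring as N5 bends toward C4. It expected the polarizability of the ring to soften this penalty in part. The forecaster concluded that the methyl azide should reach the transition state more easily by a modest margin.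

Unless something else is named, an energy here is an electronic energy at ωB97M-V/def2-TZVP on geometries from B3LYP-D3(BJ)/def2-SVP in the gas phase, and a barrier is counted from the separated molecules. On the order of the two barriers, the blind forecast that the methyl member would have the lower barrier holds: the barrier in electronic energy above the separated molecules at ωB97M-V/def2-TZVP//B3LYP-D3(BJ)/def2-SVP in the gas phase for the methyl member, 14.2 kcal/mol, is lower than that for the 3-cyanophenyl member, 16.0 kcal/mol. The blind forecast of 1.5 kcal/mol for the gap by which the methyl member would lie below the other, both barriers taken in electronic energy above the separated molecules at ωB97M-V/def2-TZVP//B3LYP-D3(BJ)/def2-SVP in the gas phase, came out 0.3 kcal/mol too small, which counts as a hit. For the swap on N5, the barrier in electronic energy above the separated molecules at ωB97M-V/def2-TZVP//B3LYP-D3(BJ)/def2-SVP in the gas phase of the 3-cyanophenyl member lies 1.8 kcal/mol above that of the methyl member.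

Now the transition states, beginning with the two forming bonds: N5-C4 at the changed atom, and N7-C3 at the other end of the azide. The charges are IAO charges and the bond orders are of Wiberg's kind, in the IAO basis, at B3LYP-D3(BJ)/def2-SVP. Across the pair, the two members are about the same in the mean share of their change in bond order that the two forming bonds have made, the charge on N5, the charge on C4 and the charge on C3, all at the transition state. The transition state is early in both members. Bond by bond, N5-C4 and N7-C3 are about equally far along at the transition state of the 3-cyanophenyl member. On how evenly the two bonds change, the synchronicity at the transition state of the 3-cyanophenyl member, 0.95, is larger than that at the transition state of the methyl member, 0.87.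

The end nitrogen of the azide, N7, carries a charge of -0.16 e on N7 at the transition state of the methyl member and a charge of -0.14 e on N7 at the transition state of the 3-cyanophenyl member. At the product end of the step, the reaction energy in electronic energy between the separate, relaxed molecules of the two sides at ωB97M-V/def2-TZVP//B3LYP-D3(BJ)/def2-SVP in the gas phase for the methyl member, -33.7 kcal/mol, and that for the 3-cyanophenyl member, -33.5 kcal/mol, are about the same.

One last check uses the method behind the geometries. There the methyl member has a barrier for the methyl member of 9.0 kcal/mol in electronic energy above the separated molecules at B3LYP-D3(BJ)/def2-SVP in the gas phase. The other member shows a barrier for the 3-cyanophenyl member of 10.0 kcal/mol in electronic energy above the separated molecules at B3LYP-D3(BJ)/def2-SVP in the gas phase.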